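I read the groups first, in `C[C:6]#[N+:1][CH2-:7].COC[C:8]#[CH:5]>>COC[C:8]1=[CH:5][C:6](C)=[N:1][CH2:7]1`. C6 carries a methyl group. C6 is triple-bonded to N1, and N1 bears the positive charge. C7 is a methylene end on N1, and it bears the negative charge. In the other molecule, C8 carries a methoxymethyl group. C5 is the terminal carbon and holds one hydrogen. I pair the ends. C6-C5 forms. C7-C8 forms. The C5-C8 triple bond is drawn as a double bond in the product, and so is the C6-N1 triple bond. The product, as drawn, is a five-membered ring.

As drawn, from left to right, this step is a 1,3-dipolar cycloaddition of a nitrile ylide to an alkyne.

Now the barrier, from the structures alone. The forecaster reasoned that the ylide was a poorly stabilized dipole with a very nucleophilic C7. It reasoned that the frontier orbital gap to a simple alkyne would be small. The forecaster judged the alkyne to be essentially unactivated. The barrier should then reflect mainly the ylide's own reactivity, with some cost for bringing C7 to the substituted C8.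

Then the energy of the whole step. The forecaster reasoned that two pi bonds would be traded for two new carbon-carbon sigma bonds. It expected the conjugated imine and alkene of the product to add to the gain. The forecaster expected the reaction energy to be negative.

I need a convention before any number. Here the level is ωB97M-V/def2-TZVP//B3LYP-D3(BJ)/def2-SVP in the gas phase, energies are told in electronic energy and a barrier is measured from the separated molecules, save where something else is named. The saddle point gives a 6.6 kcal/mol barrier above the separated molecules, in electronic energy at ωB97M-V/def2-TZVP//B3LYP-D3(BJ)/def2-SVP in the gas phase. The blind forecast of 7.0 kcal/mol for the barrier in electronic energy above the separated molecules at ωB97M-V/def2-TZVP//B3LYP-D3(BJ)/def2-SVP in the gas phase lies 0.4 kcal/mol over the calculated value and counts as a hit.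

I walk through the kinds of energy now. Zero-point energy is the energy that a molecule's vibrations keep even in their lowest state. With that term included, I note a 7.3 kcal/mol barrier above the separated molecules, in electronic energy with zero-point energy at ωB97M-V/def2-TZVP//B3LYP-D3(BJ)/def2-SVP in the gas phase. Enthalpy comes next, with a 7.0 kcal/mol barrier above the separated molecules, in enthalpy at ωB97M-V/def2-TZVP//B3LYP-D3(BJ)/def2-SVP in the gas phase. Free energy comes then, and I write down an 18.6 kcal/mol barrier above the separated molecules, in free energy (harmonic, 1 atm) at ωB97M-V/def2-TZVP//B3LYP-D3(BJ)/def2-SVP in the gas phase. I switch the treatment of the low modes and get a 19.4 kcal/mol barrier above the separated molecules, in free energy (low modes after Grimme, 1 atm) at ωB97M-V/def2-TZVP//B3LYP-D3(BJ)/def2-SVP in the gas phase. I go back to the harmonic modes, change the standard state, and get a 16.7 kcal/mol barrier above the separated molecules, in free energy (harmonic, 1 M) at ωB97M-V/def2-TZVP//B3LYP-D3(BJ)/def2-SVP in the gas phase. With the low modes treated the other way at that standard state, I settle on a 17.5 kcal/mol barrier above the separated molecules, in free energy (low modes after Grimme, 1 M) at ωB97M-V/def2-TZVP//B3LYP-D3(BJ)/def2-SVP in the gas phase.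

Now I keep the geometries and change the level. The barrier in electronic energy above the separated molecules in the gas phase, always with the saddle point and the minima on both sides as optimised at B3LYP-D3(BJ)/def2-SVP, comes to 3.9 kcal/mol at B3LYP-D3(BJ)/def2-SVP, 7.7 kcal/mol at B3LYP/6-31G(d), 6.0 kcal/mol at M06-2X/6-311+G(d,p), 4.4 kcal/mol at M06-2X/6-31G(d) and 6.6 kcal/mol at ωB97M-V/def2-TZVP. I take the shifts one at a time. From B3LYP-D3(BJ)/def2-SVP to B3LYP/6-31G(d)//B3LYP-D3(BJ)/def2-SVP the barrier, counted from the separated molecules, rises by 3.8 kcal/mol; both barriers are in electronic energy in the gas phase. Next, from B3LYP-D3(BJ)/def2-SVP to M06-2X/6-311+G(d,p)//B3LYP-D3(BJ)/def2-SVP the barrier, counted from the separated molecules, rises by 2.1 kcal/mol; both barriers are in electronic energy in the gas phase. Then, from B3LYP-D3(BJ)/def2-SVP to M06-2X/6-31G(d)//B3LYP-D3(BJ)/def2-SVP the barrier, counted from the separated molecules, moves by 0.5 kcal/mol: the two values count as about the same; both barriers are in electronic energy in the gas phase.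

Where does the step lead? The path has a reaction energy that comes to -95.6 kcal/mol between the minima at the two ends of the path, in electronic energy at ωB97M-V/def2-TZVP//B3LYP-D3(BJ)/def2-SVP in the gas phase. It also has a reaction energy that comes to -91.7 kcal/mol between the minima at the two ends of the path, in electronic energy at B3LYP-D3(BJ)/def2-SVP in the gas phase. The step has a reaction energy that comes to -98.3 kcal/mol between the separate, relaxed molecules of the two sides, in electronic energy at ωB97M-V/def2-TZVP//B3LYP-D3(BJ)/def2-SVP in the gas phase. The blind forecast of -68.0 kcal/mol for the reaction energy in electronic energy between the separate, relaxed molecules of the two sides at ωB97M-V/def2-TZVP//B3LYP-D3(BJ)/def2-SVP in the gas phase lies 30.3 kcal/mol over the calculated value.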